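`COC(=O)[C:3](C#N)=[N+:9]=[N-:5].CS[C:8]#[CH:2]`

Read this line for the bonds to be made and broken, with your eye on C3, C2, N5 and C8: `COC(=O)[C:3](C#N)=[N+:9]=[N-:5].CS[C:8]#[CH:2]>>COC(=O)[C@:3]1(C#N)[N:9]=[N:5][C:8](SC)=[CH:2]1`. As drawn, from left to right, this step is a 1,3-dipolar cycloaddition of a diazo compound to an alkyne. What do you have on the left? One molecule, `COC(=O)[C:3](C#N)=[N+:9]=[N-:5]`, is the diazo compound: C3 carries a methyl ester group and a cyano group, and it is double-bonded to N9, which bears a positive formal charge and is double-bonded in turn to the terminal N5, with its negative formal charge. The other, `[CH:2]#[C:8]SC`, is an alkyne with the triple bond C2-C8: C8 carries a sulfur atom with a methyl group on it, and C2 carries one hydrogen. And on the right? The one product, `COC(=O)[C@@:3]1(C#N)[CH:2]=[C:8](SC)[N:5]=[N:9]1`, holds a five-membered ring of C3, N9, N5, C8 and C2, and it has no formal charges. Which bonds are new? C3-C2 forms and N5-C8 forms. Which are gone? As drawn, no atom leaves its partner. C3-N9 drops to a single bond, and C2-C8 is a double bond in the ring. What do you see at the reacting carbons? C3 now has four different neighbours, drawn in one configuration, and C8 is bonded to N5, C2 and sulfur.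

The comparison is of electronic energies in the gas phase; one set of geometries, optimised at B3LYP-D3(BJ)/def2-SVP, serves both levels; a reaction energy is the difference between the separate, relaxed molecules of the two sides. From M06-2X/def2-TZVP to ωB97M-V/def2-TZVP this step's reaction energy goes from -36.9 kcal/mol to -42.5 kcal/mol: the reaction energy shifts by -5.6 kcal/mol. Within the class, over 479 counted steps, the shift has its median at -5.3 kcal/mol; -6.2 kcal/mol to -4.4 kcal/mol holds eight of ten; this step is among those counted and lies inside that span. Given a further step of the class, the estimate of the reaction energy at ωB97M-V/def2-TZVP is the value at M06-2X/def2-TZVP less 5.3 kcal/mol, give or take 0.9 kcal/mol, as far as that span reaches from the median; the margin is on the shift between the two levels alone, not on how accurate either level is. For this step the rule yields -36.9 kcal/mol less 5.3 kcal/mol, that is -42.2 kcal/mol, where ωB97M-V/def2-TZVP gives -42.5 kcal/mol; the difference, 0.3 kcal/mol, is inside the margin.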